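In `CO[C:7]([CH:1]=[CH2:6])=[CH2:3].FC(F)[CH:5]=[O:9]>>CO[C:7]1=[CH:1][CH2:6][C@@H:5](C(F)F)[O:9][CH2:3]1`, the bonds to be made are C6-C5 and C3-O9. The carbon-oxygen double bond C5-O9 drops to a single bond, as do C6-C1 and C7-C3, while C1-C7 rises to a double bond. The step drawn here, read from left to right, is a hetero-Diels-Alder reaction of a diene with a heterodienophile.

What does the new ring contain? Read around the drawing of the product, it runs through C7, C1, C6, C5, O9 and C3, and it holds six atoms. The methoxy group stays on C7 and the difluoromethyl group stays on C5.

What stands between the two sides? The calculation locates a saddle point, optimised at B3LYP-D3(BJ)/def2-SVP in gas phase, and the minima on both sides were optimised at that level too. At the saddle point the reacting atoms form a ring of six atoms, and the arrangement is exo, with the difluoromethyl group as the reference group. Every other level below is a single point on those geometries.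

How high is the barrier, and how far does the number differ from level to level? Unless something else is named, barriers are counted from the separated molecules and given in electronic energy, in the gas phase, at B3LYP-D3(BJ)/def2-SVP. For this step the geometry's own level gives a barrier of 17.0 kcal/mol in electronic energy above the separated molecules at B3LYP-D3(BJ)/def2-SVP in the gas phase. The step as a whole comes out with a reaction energy that comes to -34.1 kcal/mol in electronic energy between the separate, relaxed molecules of the two sides at B3LYP-D3(BJ)/def2-SVP in the gas phase.

The next level differs from the geometry's own in its basis set alone. What does this single point say of the saddle point? It places the step at a barrier of 15.5 kcal/mol in electronic energy above the separated molecules at B3LYP-D3(BJ)/6-31G(d)//B3LYP-D3(BJ)/def2-SVP in the gas phase. For the two ends of the step it has a reaction energy that comes to -33.9 kcal/mol in electronic energy between the separate, relaxed molecules of the two sides at B3LYP-D3(BJ)/6-31G(d)//B3LYP-D3(BJ)/def2-SVP in the gas phase. And the shift against the reference? With B3LYP-D3(BJ)/def2-SVP as the reference, B3LYP-D3(BJ)/6-31G(d)//B3LYP-D3(BJ)/def2-SVP gives a barrier, counted from the separated molecules, that is 1.5 kcal/mol lower, in electronic energy in the gas phase.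

Now a level that differs from the geometry's own in both functional and basis set. What barrier belongs to it? This single point yields a barrier of 24.2 kcal/mol in electronic energy above the separated molecules at ωB97M-V/def2-TZVP//B3LYP-D3(BJ)/def2-SVP in the gas phase. The two ends of the step stand at a reaction energy that comes to -33.4 kcal/mol in electronic energy between the separate, relaxed molecules of the two sides at ωB97M-V/def2-TZVP//B3LYP-D3(BJ)/def2-SVP in the gas phase. What is the shift here? With B3LYP-D3(BJ)/def2-SVP as the reference, ωB97M-V/def2-TZVP//B3LYP-D3(BJ)/def2-SVP gives a barrier, counted from the separated molecules, that is 7.2 kcal/mol higher, in electronic energy in the gas phase.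

One level remains, which keeps the basis set of the level just treated and has another functional. What does it give for the step? The saddle point stands at a barrier of 25.2 kcal/mol in electronic energy above the separated molecules at ωB97X-D/def2-TZVP//B3LYP-D3(BJ)/def2-SVP in the gas phase. For the two ends the calculation has a reaction energy that comes to -32.2 kcal/mol in electronic energy between the separate, relaxed molecules of the two sides at ωB97X-D/def2-TZVP//B3LYP-D3(BJ)/def2-SVP in the gas phase. And its shift? With B3LYP-D3(BJ)/def2-SVP as the reference, ωB97X-D/def2-TZVP//B3LYP-D3(BJ)/def2-SVP gives a barrier, counted from the separated molecules, that is 8.2 kcal/mol higher, in electronic energy in the gas phase.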